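The forecaster thought first of the pyridone in this reaction: `SC[C@H]1C(=O)N([C@H]([C@@](OCC(F)(F)F)([NH+:4]2CCCC2)[O-:3])C)CCCCC1.[nH:6]1[c:8](cccc1)=[O:7]>>C1CCC[N:4]1[C@@]([OH:3])([C@@H](N1CCCCC[C@@H](CS)C1=O)C)OCC(F)(F)F.[OH:7][c:8]1[n:6]cccc1`. It reasoned that this molecule would serve both charged sites of the substrate at once.

As drawn, the step is a proton relay through 2-pyridone that turns a zwitterionic tetrahedral adduct into the neutral one.

In the substrate, O3 carries a formal negative charge and N4 a formal positive one. Both are attached to the same carbon, which also bears the trifluoroethoxy group. O3-H6 and H4-O7 form; N4-H4 and N6-H6 break.

How high should the barrier be? The forecaster pictured the pyridone lying across O3 and N4, with N6 offering H6 to O3 and O7 accepting H4 from N4. It reasoned that separated charges on nearby atoms would be very poorly stabilised in the gas phase. Neutralising them should release a lot of energy and outweigh the cost of tautomerising the pyridone. The forecaster inferred its figure for the barrier from that release of energy and from the partners being placed in advance.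

How should the two protons share the saddle point? The forecaster argued that O3 would be the strongest driving force and would pull H6 off N6. H6 should be nearly delivered to O3 at the saddle. With H6 leaving, the pyridone should take on pyridinate character, and O7 should become basic enough to pull H4 off N4. The forecaster concluded that this second transfer would fall behind, with H4-O7 the looser of the two new bonds.

Now the energy. A neural network potential named OrbMol v2 yielded the structures and energies. Values are gas-phase electronic energy, counted from the reactant-side minimum; at the reactant end the molecules lie together as one complex. Across the step the computation finds a reaction energy of -1.8 kcal/mol, from start to end of the path, the products staying together as one complex. The climb comes out as a barrier of 5.1 kcal/mol. The blind guess of 2.0 kcal/mol for the barrier ended up 3.1 kcal/mol too low. The start is one located arrangement of the partners, in one conformer, which need not be the lowest.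

Next, the bonding at the transition state. GFN2-xTB gave the Wiberg bond orders. Around H6 the computed structure has an N6-H6 bond order of 0.36 at the saddle and an O3-H6 bond order of 0.51. Around H4 it has an N4-H4 bond order of 0.61 and an H4-O7 bond order of 0.28. On the oxygen of the pyridone stands an O7-C8 bond order of 1.36.

Then the lengths, one proton at a time. On the side of H6, the geometry has N6-H6 at 1.05 Å at the path's start and N6-H6 measuring 1.35 Å in the transition state. The bond to O3 appears with O3-H6 measuring 0.99 Å at the path's product end and O3-H6 measuring 1.15 Å at the saddle point. The guess of 1.10 Å for O3-H6 ended up 0.05 Å too short.

The other proton remains. For H4, the optimised structures give an N4-H4 length of 1.05 Å at the reactant end and N4-H4 measuring 1.14 Å at the saddle point. Its bond to O7 appears with H4-O7 measuring 1.01 Å at the product end and H4-O7 measuring 1.37 Å in the transition structure. The forecast of 1.40 Å for H4-O7 ended up 0.03 Å too long. The potential was built to copy ωB97M-V in def2-TZVPD. The energy of the saddle point was lowered by three tenths of a kcal/mol, a correction fitted to DFT on related steps. Zero-point energy is left out of the electronic energies, and a hydrogen moves in this step.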